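Start with what sits on the atoms that have to react. One partner is `C/[N+:8]([O-:2])=[CH:1]/c1cccc(Cl)c1`. Its C1 carries one hydrogen and the chlorophenyl ring, and a double bond joins it to N8. N8 carries a methyl group and the formal positive charge, and O2 on N8 carries the formal negative charge. The other partner is `CC[C:3]#[CH:5]`. Here a triple bond joins C3 and C5. C3 carries the ethyl group, and C5 carries one hydrogen and nothing else. The chlorine sits at the meta position of the ring, and that ring hangs on C1.

So the nitrone offers a carbon end and an oxygen end, and the alkyne offers an ethyl end and a hydrogen end. Two pairings are open. One is drawn as `C/[N+:8]([O-:2])=[CH:1]/c1cccc(Cl)c1.CC[C:3]#[CH:5]>>CC[C:3]1=[CH:5][O:2][N:8](C)[C@@H:1]1c1cccc(Cl)c1`. This is the substituted carbon at carbon path: C1-C3 forms, O2-C5 forms, and the ethyl group ends up on the ring carbon next to C1. The other is drawn as `C/[N+:8]([O-:2])=[CH:1]/c1cccc(Cl)c1.CC[C:3]#[CH:5]>>CC[C:3]1=[CH:5][C@@H:1](c2cccc(Cl)c2)[N:8](C)[O:2]1`. This is the substituted carbon at oxygen path: C1-C5 forms, O2-C3 forms, and the ethyl group ends up on the ring carbon next to O2. Either way two bonds form, and the product is a ring of five atoms holding C1, N8, O2, C3 and C5. Either way C1-N8 drops to a single bond and C3-C5 drops to a double bond.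

What would the structures suggest on their own? The forecaster reasoned that C5 should have the larger orbital coefficient and should be the open end of the alkyne. The forecaster argued that C1 should be the electrophilic end of the nitrone and that O2 should be the nucleophilic end. The forecaster expected that the best match would pair C1 with C5 and O2 with C3. The rival pairing of C1 with C3 would bring the aryl ring and the ethyl chain into close contact. The forecaster expected that the substituted carbon at oxygen path would have the lower barrier. The forecaster judged that one alkyl group alone would give a clear gap between the two barriers.

Unless something else is named, an energy here is an electronic energy at ωB97M-V/def2-TZVP on geometries from B3LYP-D3(BJ)/def2-SVP in the gas phase and a barrier is counted from the separated molecules. As to the barriers, the blind forecast that the substituted carbon at oxygen path would have the lower barrier holds: the barrier in electronic energy above the separated molecules at ωB97M-V/def2-TZVP//B3LYP-D3(BJ)/def2-SVP in the gas phase on the substituted carbon at oxygen path, 14.8 kcal/mol, is lower than that on the substituted carbon at carbon path, 16.5 kcal/mol. The blind forecast of 3.0 kcal/mol for the gap by which the substituted carbon at oxygen path would lie below the other, both barriers taken in electronic energy above the separated molecules at ωB97M-V/def2-TZVP//B3LYP-D3(BJ)/def2-SVP in the gas phase, came out 1.3 kcal/mol too large, which counts as a hit. Setting the two paths side by side, the substituted carbon at oxygen path is favoured over the substituted carbon at carbon path, of the paths computed, and the barrier in electronic energy above the separated molecules at ωB97M-V/def2-TZVP//B3LYP-D3(BJ)/def2-SVP in the gas phase of the substituted carbon at carbon path lies 1.7 kcal/mol above that of the substituted carbon at oxygen path.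

What do the two transition states look like, with the ethyl group in its two places? By bond order is meant the Wiberg bond order in the IAO basis, by charge the IAO charge, at B3LYP-D3(BJ)/def2-SVP. Take the two new bonds on each path. The substituted carbon at carbon path shows C1-C3 at 2.23 Å and O2-C5 at 2.03 Å at the transition state of the substituted carbon at carbon path. At the transition state of the substituted carbon at carbon path, O2-C5 and C1-C3 are about equally far along. The substituted carbon at oxygen path has its own pair, with C1-C5 at 2.18 Å and O2-C3 at 2.10 Å at the transition state of the substituted carbon at oxygen path. Where do these structures stand on the way from the partners to the ring? The transition state is early in both paths.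

Now the charges, atom by atom, beginning with the nitrone part. At the carbon that bears the aryl ring, the charge on C1 at the transition state of the substituted carbon at oxygen path, -0.03 e, and that at the transition state of the substituted carbon at carbon path, -0.04 e, are about the same. At the oxygen, the charge on O2 at the transition state of the substituted carbon at carbon path, -0.41 e, is more positive than that at the transition state of the substituted carbon at oxygen path, -0.44 e. The two alkyne carbons swap partners between the paths. On the substituted carbon at carbon path, the transition state has C3 with a charge of -0.08 e at the transition state of the substituted carbon at carbon path beside C5 with a charge of -0.16 e. On the substituted carbon at oxygen path, the transition state has C3 with a charge of 0.04 e at the transition state of the substituted carbon at oxygen path beside C5 with a charge of -0.29 e.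

The finished rings differ in where the ethyl group stands, and each has an energy of its own. For these two products, the reaction energy in electronic energy between the separate, relaxed molecules of the two sides at ωB97M-V/def2-TZVP//B3LYP-D3(BJ)/def2-SVP in the gas phase on the substituted carbon at carbon path, -45.8 kcal/mol, is higher than that on the substituted carbon at oxygen path, -48.6 kcal/mol. Read again for the same two transition states, the barrier in electronic energy above the separated molecules at B3LYP-D3(BJ)/def2-SVP in the gas phase on the substituted carbon at oxygen path, 10.9 kcal/mol, is lower than that on the substituted carbon at carbon path, 12.2 kcal/mol.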